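Can you take me through this reaction bond by bond, starting from the drawn structures?

Gladly, and we begin with the drawing: `[BH3-:9][NH3+:1].C[C@H](c1ccccc1Cl)[CH:2]=[O:8]>>[BH2:9][NH2:1].C[C@H](c1ccccc1Cl)[CH2:2][OH:8]`.

In `[BH3-:9][NH3+:1]`, boron B9 and nitrogen N1 are bonded to each other, and the drawing puts a formal negative charge on B9 and a formal positive charge on N1. B9 holds three hydrogens, and we call the one that moves H9. N1 also holds three hydrogens, and we call the one that moves H1. In `C[C@@H]([CH:2]=[O:8])c1ccccc1Cl`, the reacting group is an aldehyde: C2 carries one hydrogen of its own and is double-bonded to O8. Next to C2 stands a carbon bearing a methyl group, a hydrogen and a benzene ring, and that ring has a chlorine on the carbon beside the point of attachment.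

The step drawn here, read from left to right, is a transfer of two hydrogens from an amine borane to a carbonyl group.

Now read the two sides against each other. H1 leaves N1 for O8, and H9 leaves B9 for C2. So two bonds form, H1-O8 and H9-C2, and two break, H1-N1 and B9-H9. C2-O8 drops to a single bond. On the right, O8 belongs to an alcohol group, and B9 and N1 are still bonded to each other, with two hydrogens on each.

Two conventions will help us follow the path. Unless something else is named, an energy here is an electronic energy at B3LYP-D3(BJ)/def2-SVP in the gas phase, and a barrier is counted from the complex of the two partners. Also, the charges are IAO charges and the bond orders are of Wiberg's kind, in the IAO basis.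

In the calculation, the atoms to watch are H1, on N1, and H9, on B9: 3% into the stretch of the path in which the bonds change, the electronic energy at B3LYP-D3(BJ)/def2-SVP in the gas phase stands at 3.3 kcal/mol above the complex of the two partners; H1-O8 is 1.77 Å long (bond order 0.07), H9-C2 is 2.01 Å long (0.07), H1-N1 is 1.04 Å long (0.82), B9-H9 is 1.23 Å long (0.89).

Do H1-N1 and H1-O8 change together or one after the other? Along the path H1-O8 and H1-N1 change together. Along the path the bonds change in one stage.

Where does the transition state lie? The transition state comes at 44% of the stretch of the path in which the bonds change.

How high does it stand? For this transition state the calculation finds a barrier in electronic energy above the complex of the two partners at B3LYP-D3(BJ)/def2-SVP in the gas phase that comes to 8.4 kcal/mol. Beside it stands a barrier in electronic energy above the complex of the two partners at ωB97M-V/def2-TZVP//B3LYP-D3(BJ)/def2-SVP in the gas phase that comes to 12.3 kcal/mol.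

How far have the bond changes come at that point? Judged by how far the bond changes have come at the transition state, 37% on average (under 40% early, over 60% late), the transition state is early; the per cent of the stretch says where it lies on the way, which is another measure.

Which of the two breaking bonds has come further there, H1-N1 or B9-H9? At the transition state, B9-H9 is further along than H1-N1.

And which of the two new bonds, H9-C2 or H1-O8? H9-C2 is further along than H1-O8 at the transition state.

Now look again at H1 and H9 and the bonds that hold them: 44% into the stretch of the path in which the bonds change, the electronic energy at B3LYP-D3(BJ)/def2-SVP in the gas phase stands at 8.4 kcal/mol above the complex of the two partners; H1-O8 is 1.40 Å long (bond order 0.27), H9-C2 is 1.39 Å long (0.42), H1-N1 is 1.13 Å long (0.63), B9-H9 is 1.37 Å long (0.52).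

At 44% of that stretch the path is not yet at its end: the energy there lies 28.2 kcal/mol above the minimum at the product end of the path. The calculation gives a -19.8 kcal/mol reaction energy in electronic energy between the minima at the two ends of the path at B3LYP-D3(BJ)/def2-SVP in the gas phase.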